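Start with the groups on the reacting atoms in the drawing: `Clc1ccc(/[CH:7]=[S+:5]/[O-:2])cc1.C[C:3]#[C:9]C(F)F>>C[C:3]1=[C:9](C(F)F)[C@H:7](c2ccc(Cl)cc2)[S:5][O:2]1`. C7 carries a hydrogen and the chlorophenyl ring, and it is double-bonded to S5. S5 bears a formal plus charge and holds O2, which bears a formal minus charge. On the other partner, C3 carries the methyl group and C9 the difluoromethyl group, with a triple bond between them.

As drawn, from left to right, this step is a 1,3-dipolar cycloaddition of a sulfine (a thiocarbonyl oxide) to an alkyne.

Two bonds form in the same step: C7-C9 and O2-C3. C7-S5 drops to a single bond, and C3-C9 drops to a double bond. The product is a ring of five atoms with one double bond in it.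

The forecaster reasoned that the sulfine would act as a soft and weakly polarized dipole. It reasoned that O2 would be the nucleophilic end and C7 the electrophilic end. It also reasoned that the difluoromethyl group would draw density from C9 and leave C3 the richer alkyne carbon, which is probably mistaken, as such a group usually leaves the far carbon, here C3, the poorer one. The forecaster judged that the orbital match would be limited. The forecaster argued that an alkyne would react reluctantly because its linear geometry would have to bend. From all this the forecaster inferred a figure for the barrier.

For the overall energy, the forecaster reasoned that trading two pi bonds for two single bonds would be strongly favorable. The forecaster expected the weak sulfur-oxygen bond and the lost delocalization of the sulfine to pay some of that back. It concluded that the reaction would be clearly exothermic and not extreme.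

So how high is the saddle point? The level is ωB97M-V/def2-TZVP//B3LYP-D3(BJ)/def2-SVP in the gas phase and the energies are given in electronic energy, unless something else is named; a barrier is counted from the complex of the two partners. On that footing the calculation gives a barrier of 21.4 kcal/mol in electronic energy above the complex of the two partners at ωB97M-V/def2-TZVP//B3LYP-D3(BJ)/def2-SVP in the gas phase. The blind forecast of 21.0 kcal/mol for the barrier in electronic energy above the complex of the two partners at ωB97M-V/def2-TZVP//B3LYP-D3(BJ)/def2-SVP in the gas phase came out 0.4 kcal/mol too low, which counts as a hit.

Now the kinds of energy, one at a time. Adding the vibrational ground state brings a barrier of 21.7 kcal/mol in electronic energy with zero-point energy above the complex of the two partners at ωB97M-V/def2-TZVP//B3LYP-D3(BJ)/def2-SVP in the gas phase. The next kind is enthalpy, with a barrier of 20.6 kcal/mol in enthalpy above the complex of the two partners at ωB97M-V/def2-TZVP//B3LYP-D3(BJ)/def2-SVP in the gas phase.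

Next comes the activation quantity that also prices in thermal motion and disorder: the difference between the saddle point and the minimum it is counted from.

The plain treatment of the vibrations yields a barrier of 25.3 kcal/mol in free energy (harmonic, 1 atm) above the complex of the two partners at ωB97M-V/def2-TZVP//B3LYP-D3(BJ)/def2-SVP in the gas phase. Changing the standard state yields a barrier of 25.3 kcal/mol in free energy (harmonic, 1 M) above the complex of the two partners at ωB97M-V/def2-TZVP//B3LYP-D3(BJ)/def2-SVP in the gas phase. Seen from the geometry's own level, going from electronic energy to free energy (harmonic, 1 atm) at B3LYP-D3(BJ)/def2-SVP in the gas phase raises the barrier, counted from the complex of the two partners, by 3.9 kcal/mol. Treating the low modes separately brings a barrier of 23.8 kcal/mol in free energy (low modes after Grimme, 1 atm) above the complex of the two partners at ωB97M-V/def2-TZVP//B3LYP-D3(BJ)/def2-SVP in the gas phase. The same treatment on the other standard state brings a barrier of 23.8 kcal/mol in free energy (low modes after Grimme, 1 M) above the complex of the two partners at ωB97M-V/def2-TZVP//B3LYP-D3(BJ)/def2-SVP in the gas phase. Going from electronic energy to free energy (low modes after Grimme, 1 atm) at B3LYP-D3(BJ)/def2-SVP in the gas phase raises the barrier, counted from the complex of the two partners, by 2.4 kcal/mol.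

Next, keep the structures and swap the method. With the saddle point and the minima on both sides kept as optimised at B3LYP-D3(BJ)/def2-SVP, the barrier in electronic energy above the complex of the two partners in the gas phase comes to 16.1 kcal/mol at B3LYP-D3(BJ)/def2-SVP, 19.9 kcal/mol at B3LYP/6-31G(d), 24.1 kcal/mol at ωB97X-D/def2-TZVP and 21.4 kcal/mol at ωB97M-V/def2-TZVP. In electronic energy in the gas phase, the change from B3LYP-D3(BJ)/def2-SVP to B3LYP/6-31G(d)//B3LYP-D3(BJ)/def2-SVP raises the barrier, counted from the complex of the two partners, by 3.8 kcal/mol. In electronic energy in the gas phase, the change from B3LYP-D3(BJ)/def2-SVP to ωB97X-D/def2-TZVP//B3LYP-D3(BJ)/def2-SVP raises the barrier, counted from the complex of the two partners, by 8.0 kcal/mol.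

Last comes where the step leads. The path ends with a reaction energy of -55.3 kcal/mol in electronic energy between the minima at the two ends of the path at B3LYP-D3(BJ)/def2-SVP in the gas phase. The step has a reaction energy of -50.1 kcal/mol in electronic energy between the minima at the two ends of the path at ωB97M-V/def2-TZVP//B3LYP-D3(BJ)/def2-SVP in the gas phase. The blind forecast of -36.0 kcal/mol for the reaction energy in electronic energy between the minima at the two ends of the path at ωB97M-V/def2-TZVP//B3LYP-D3(BJ)/def2-SVP in the gas phase came out 14.1 kcal/mol too high.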